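`O=[C:8]=[CH:9]Cl.COC(OC)[CH:6]=[O:3]`

Which bonds are made and which are lost when the two molecules drawn here join into one?

A chlorine atom sits on C9 of the ketene `O=[C:8]=[CH:9]Cl`, and a carbon bearing two methoxy groups sits on C6 of the aldehyde `COC(OC)[CH:6]=[O:3]`. The product side holds one molecule, `COC(OC)[C@H:6]1[C@H:9](Cl)[C:8](=O)[O:3]1`, with a four-membered ring. The step drawn here, read from left to right, is a [2+2] cycloaddition of a ketene with a carbonyl compound to a beta-lactone.

On the reactant side, C8 is the central carbon of the ketene, double-bonded to C9, and O3 is the carbonyl oxygen of the aldehyde, double-bonded to C6. Two bonds form. C9-C6 is a new carbon-carbon bond between the chlorine-bearing carbon of the ketene and the carbonyl carbon of the aldehyde. C8-O3 is a new carbon-oxygen bond between the central carbon of the ketene and the carbonyl oxygen of the aldehyde. C9-C8 drops to a single bond, and C6-O3 drops to a single bond. On the product side O3 is the ring oxygen, and the terminal oxygen of the ketene stands on C8 as a carbonyl oxygen. C6 and C9 are both drawn with a defined configuration in the product, and neither has one on the reactant side.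

A reaction energy here is the product side's energy less the reactant side's, taken between the separate, relaxed molecules of the two sides; in this class two molecules become one; a single level serves throughout, B3LYP-D3(BJ)/def2-SVP in the gas phase, for geometries and harmonic frequencies too. In electronic energy the reaction energy is -43.0 kcal/mol, with zero-point energy -37.9 kcal/mol: this step's correction comes to +5.1 kcal/mol. Every vibration keeps some energy even at absolute zero, its zero-point energy; where two molecules join, part of their translation and rotation turns into new vibrations, which add to the product side's zero-point energy. Class aside, over 22,029 computed steps in which two molecules become one, none larger than 28 non-hydrogen atoms, the median of the corrections is +4.5 kcal/mol and four in five fall between +3.4 kcal/mol and +5.6 kcal/mol; for a similar step of a class not counted here: add 4.5 kcal/mol to its electronic reaction energy; margin 1.1 kcal/mol. That margin comes from the classes counted, most of them cycloadditions, and holds less often outside them. For the 383 steps counted in this class alone the correction has a median of +4.8 kcal/mol and spans +4.2 kcal/mol to +5.2 kcal/mol in four cases of five; the step told here stands inside that range. Knowing the class sharpens the estimate: add 4.8 kcal/mol to the electronic reaction energy of a further step to reach the one with zero-point energy, margin 0.6 kcal/mol, as far as that range reaches from the median; both margins are on the correction between the two kinds of energy, neither on the level's own error. On this step the coarser rule gives -38.5 kcal/mol against -37.9 kcal/mol computed: 0.6 kcal/mol apart, inside the coarser rule's margin of 1.1 kcal/mol. The class's rule on this step: -43.0 kcal/mol plus 4.8 kcal/mol gives -38.2 kcal/mol, 0.3 kcal/mol from the computed -37.9 kcal/mol, inside the class's margin of 0.6 kcal/mol; the nearer estimate is the class's.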